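Start with what sits on the reacting atoms of `C[C@:2]12[N:5]=[CH:8][C@H:9](C[C@]1(C)S(C)(=O)=O)[N:3]=[N:1]2`. C2 carries a methyl group and is bonded to N5, to N1 and to the ring carbon that holds a second methyl group and the methylsulfonyl group. C9 carries one hydrogen and is bonded to N3, to C8 and to a methylene group. N1 and N3 share a double bond and span C2 and C9, while C8 and N5 share a double bond of their own. With labels, the step as drawn is `C[C@]1(S(C)(=O)=O)C[C@H:9]2[CH:8]=[N:5][C@:2]1(C)[N:1]=[N:3]2>>C[C@]1(S(C)(=O)=O)C[CH:9]=[CH:8][N:5]=[C:2]1C.[N:3]#[N:1]`. As drawn, from left to right, this step is a retro-Diels-Alder loss of dinitrogen from the bicyclic adduct of an azine and an alkene. C2-N1 and N3-C9 break, and N1 and N3 leave as dinitrogen. C2-N5 and C9-C8 each gain double-bond character, N1-N3 rises to a triple bond, and C8-N5 drops to a single bond. What stays behind is a six-membered ring.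

From these structures one would expect both bonds to go in a single event through one transition state, a path of one stage. The forecaster reasoned that the two ends would differ. C2 should take up the growing electron deficiency through its methyl group and the neighbouring imine, while C9 should get less help. C2-N1 was expected to stretch first, with N3-C9 following. The forecaster expected a large driving force from the release of dinitrogen and the new conjugated ring. That force should pull the transition state toward the reactant end, but both bonds would still need substantial stretching, so the transition state should stand near the middle. The forecaster judged that the barrier would reflect the price of losing dinitrogen from the bicyclic skeleton, reduced by the conjugation gained.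

Now the path. Energies are given in electronic energy at B3LYP-D3(BJ)/def2-SVP in the gas phase, unless something else is named, and a barrier is counted from the minimum at the reactant end of the path. Bond orders are Wiberg bond orders in the IAO basis.

How many stages does the path have? The blind forecast that the path would run in one stage holds: the path runs in one stage.

Where does the transition state lie? The transition state comes at 24% of the stretch of the path in which the bonds change. Turning to C2-N1 and N3-C9, 24% into the stretch of the path in which the bonds change, the electronic energy at B3LYP-D3(BJ)/def2-SVP in the gas phase stands at 5.0 kcal/mol above the minimum at the reactant end of the path; C2-N1 is 1.82 Å long (bond order 0.57), N3-C9 is 1.79 Å long (0.61). The blind forecast that the transition state would be central does not hold: the two breaking bonds have made 35% of their change in bond order at the transition state, on average: by that measure (under 40% early, over 60% late) it is early; where it lies on the way, in per cent of the stretch, is another measure.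

Do the two bonds change together or one after the other? The blind forecast that C2-N1 would change before N3-C9 along the path does not hold: along the path C2-N1 and N3-C9 change together. C2-N1 is half changed at 33% of the stretch of the path in which the bonds change, and N3-C9 is half changed at 34% of that stretch.

The climb comes out as an 8.4 kcal/mol barrier in electronic energy above the minimum at the reactant end of the path at ωB97M-V/def2-TZVP//B3LYP-D3(BJ)/def2-SVP in the gas phase, and alongside it stands a 5.0 kcal/mol barrier in electronic energy above the minimum at the reactant end of the path at B3LYP-D3(BJ)/def2-SVP in the gas phase. The blind forecast of 30.0 kcal/mol for the barrier in electronic energy above the minimum at the reactant end of the path at B3LYP-D3(BJ)/def2-SVP in the gas phase came out 25.0 kcal/mol too high.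

Then, on the other side of the barrier, for C2-N1 and N3-C9, 49% into the stretch of the path in which the bonds change, the electronic energy at B3LYP-D3(BJ)/def2-SVP in the gas phase stands at 3.7 kcal/mol below the minimum at the reactant end of the path; C2-N1 is 2.05 Å long (bond order 0.26), N3-C9 is 2.06 Å long (0.27). The point at 49% of that stretch is not the path's end: its energy stands 35.0 kcal/mol above the minimum at the product end of the path. For the whole step the calculation gives a reaction energy in electronic energy between the minima at the two ends of the path at B3LYP-D3(BJ)/def2-SVP in the gas phase that comes to -38.7 kcal/mol.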